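The bonds on the board belong to this step: `CC[C:1]1(CC)[CH:5]=[CH:4][CH:7]=[CH:10][CH2:2][S:3]1(=O)=O>>CC[C:1](CC)=[CH:5]/[CH:4]=[CH:7]\[CH:10]=[CH2:2].O=[S:3]=O`. We have two bonds to break, C1-S3 and C2-S3, and both of them end at S3, which leaves with its two oxygens. Reading round the seven-membered ring as drawn, C1 carries the two ethyl groups and C2 is the methylene end. C1-C5 rises to a double bond, C4-C7 rises to a double bond and C10-C2 rises to a double bond. C5-C4 drops to a single bond, and C7-C10 drops to a single bond. The step drawn here, read from left to right, is a cheletropic loss of sulfur dioxide from a 2,7-dihydrothiepine 1,1-dioxide to a hexa-1,3,5-triene whose middle double bond is cis along the chain.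

Now we want a number for the climb from this ring to the saddle point. We locate the saddle point and the minima on both sides at B3LYP-D3(BJ)/def2-SVP, and we take every other level as a single point on those geometries. Two such levels are on the board, PBE0-D3(BJ)/def2-TZVP and ωB97X-D/def2-SVP. What does each of them do to the barrier? And what barrier do we then read at each level? What follows is electronic energy at B3LYP-D3(BJ)/def2-SVP in the gas phase wherever nothing else is named, with each barrier counted from the reactant at its lowest located minimum.

We begin with the shifts. Going from B3LYP-D3(BJ)/def2-SVP to PBE0-D3(BJ)/def2-TZVP//B3LYP-D3(BJ)/def2-SVP, in electronic energy in the gas phase, raises the barrier, counted from the reactant at its lowest located minimum, by 11.1 kcal/mol. For the second single point, going from B3LYP-D3(BJ)/def2-SVP to ωB97X-D/def2-SVP//B3LYP-D3(BJ)/def2-SVP, in electronic energy in the gas phase, raises the barrier, counted from the reactant at its lowest located minimum, by 10.4 kcal/mol. With those shifts on the board, we turn to the barriers themselves, and on the geometries optimised at B3LYP-D3(BJ)/def2-SVP, the saddle point's and those of the minima on both sides, the barrier in electronic energy above the reactant at its lowest located minimum in the gas phase comes to 18.8 kcal/mol at B3LYP-D3(BJ)/def2-SVP, 29.9 kcal/mol at PBE0-D3(BJ)/def2-TZVP and 29.2 kcal/mol at ωB97X-D/def2-SVP.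

A further quantity belongs on the board: how do the separated triene and sulfur dioxide stand against the ring? The calculation finds a reaction energy of 10.5 kcal/mol in electronic energy between the separate, relaxed molecules of the two sides at B3LYP-D3(BJ)/def2-SVP in the gas phase. Beside it we write a reaction energy of 20.4 kcal/mol in electronic energy between the separate, relaxed molecules of the two sides at PBE0-D3(BJ)/def2-TZVP//B3LYP-D3(BJ)/def2-SVP in the gas phase. The third line on the board carries a reaction energy of 14.0 kcal/mol in electronic energy between the separate, relaxed molecules of the two sides at ωB97X-D/def2-SVP//B3LYP-D3(BJ)/def2-SVP in the gas phase.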